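`FC(F)(F)[C:3]1=[CH:9][C@H:8]2O[C@@H:2]1[CH:6]=[CH:1]2`

Before any numbers, read the drawing. The trifluoromethyl group stands on C3, an alkene carbon, and C3 is bonded to the bridgehead C2. Its alkene partner C9 carries a hydrogen and is bonded to the other bridgehead, C8. An oxygen bridge joins C2 and C8, and each bridgehead also carries one hydrogen. The second alkene, C6-C1, spans the same two bridgeheads and has one hydrogen on each carbon. The step as drawn is `FC(F)(F)[C:3]1=[CH:9][C@H:8]2O[C@@H:2]1[CH:6]=[CH:1]2>>FC(F)(F)[c:3]1[cH:9][cH:8]o[cH:2]1.[CH:1]#[CH:6]`.

Two bonds break, C8-C1 and C2-C6. That frees C1 and C6 as the alkyne, and C6-C1 becomes its triple bond. In the five-membered ring that holds the oxygen, C8-C9 and C3-C2 each rise to a double bond and C9-C3 drops to a single bond. That leaves the furan, with the trifluoromethyl group still on C3. Both carbon-oxygen bonds stay in place. As drawn, from left to right, this step is a retro-Diels-Alder loss of an alkyne from a 7-oxanorbornadiene to a furan.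

The saddle point of this break-up and the minima on both sides were optimised at B3LYP-D3(BJ)/def2-SVP, and every other level here is a single point on those geometries. What does it cost to reach that saddle point? How much does the figure depend on the level a chemist happens to pick? And what separates the starting bicycle from its two fragments? The level is B3LYP-D3(BJ)/def2-SVP in the gas phase and the energies are given in electronic energy, unless something else is named; a barrier is counted from the reactant at its lowest located minimum.

Start with the shifts in the barrier, one level at a time. Set against B3LYP-D3(BJ)/def2-SVP, M06-2X/6-31G(d)//B3LYP-D3(BJ)/def2-SVP raises the barrier, counted from the reactant at its lowest located minimum, by 4.1 kcal/mol, both in electronic energy in the gas phase. Keeping that functional and changing the basis set, set against B3LYP-D3(BJ)/def2-SVP, M06-2X/def2-TZVP//B3LYP-D3(BJ)/def2-SVP raises the barrier, counted from the reactant at its lowest located minimum, by 1.6 kcal/mol, both in electronic energy in the gas phase. The remaining single point is ωB97X-D/6-311+G(d,p). Set against B3LYP-D3(BJ)/def2-SVP, ωB97X-D/6-311+G(d,p)//B3LYP-D3(BJ)/def2-SVP raises the barrier, counted from the reactant at its lowest located minimum, by 6.2 kcal/mol, both in electronic energy in the gas phase.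

Now the barriers themselves, in the same order. With the saddle point and the minima on both sides kept as optimised at B3LYP-D3(BJ)/def2-SVP, the barrier in electronic energy above the reactant at its lowest located minimum in the gas phase comes to 36.7 kcal/mol at B3LYP-D3(BJ)/def2-SVP, 40.9 kcal/mol at M06-2X/6-31G(d), 38.3 kcal/mol at M06-2X/def2-TZVP and 43.0 kcal/mol at ωB97X-D/6-311+G(d,p).

The reaction energies come next, level by level in that order again. The calculation arrives at a reaction energy in electronic energy between the separate, relaxed molecules of the two sides at B3LYP-D3(BJ)/def2-SVP in the gas phase that comes to 14.2 kcal/mol. Then comes a reaction energy in electronic energy between the separate, relaxed molecules of the two sides at M06-2X/6-31G(d)//B3LYP-D3(BJ)/def2-SVP in the gas phase that comes to 17.6 kcal/mol. Third stands a reaction energy in electronic energy between the separate, relaxed molecules of the two sides at M06-2X/def2-TZVP//B3LYP-D3(BJ)/def2-SVP in the gas phase that comes to 11.5 kcal/mol. The remaining single point brings a reaction energy in electronic energy between the separate, relaxed molecules of the two sides at ωB97X-D/6-311+G(d,p)//B3LYP-D3(BJ)/def2-SVP in the gas phase that comes to 15.7 kcal/mol.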